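Which bonds have to be made and broken in `C[SiH:3](C)[C:9](c1ccc(F)cc1)=[O:4]>>C[SiH:3](C)[O:4][C:9]c1ccc(F)cc1`?

One bond is new on the product side, Si3-O4, and one is gone, Si3-C9. The step drawn here, read from left to right, is a 1,2-shift of silicon from carbon to oxygen in an acylsilane.

Take the left side, `C[SiH:3](C)[C:9](=[O:4])c1ccc(F)cc1`, atom by atom. C9 is the carbonyl carbon, doubly bonded to O4 and singly bonded to Si3. Si3 is the silicon of a dimethylsilyl group and carries one hydrogen of its own. The remaining group on C9 is a para-fluorophenyl ring.

Now take the right side, `C[SiH:3](C)[O:4][C:9]c1ccc(F)cc1`, which has the same atoms in a different connection. O4 now bridges Si3 and C9, and C9-O4 drops to a single bond. C9 is drawn as a carbene carbon, with two neighbours, O4 and the ring, and no hydrogen.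

Counting at the reacting atoms makes the change plain. Si3 has four bonds on each side, with O4 in the place of C9. O4 has one neighbour on the left and two on the right. C9 has three neighbours on the left and two on the right. Each side is one neutral molecule, and no atom is drawn with a formal charge.

Everything here is at B3LYP-D3(BJ)/def2-SVP in the gas phase, the geometries and harmonic frequencies too; each reaction energy is the difference between the reactant and the product, each at its lowest located minimum: what the product side has, less what the reactant side has; the class is one in which one molecule becomes another. This step's reaction energy: 30.2 kcal/mol in electronic energy, 29.3 kcal/mol with zero-point energy; the correction is -0.9 kcal/mol. Zero-point energy is what vibrations hold even at absolute zero; no molecule is gained or lost here, so the correction reflects stiffer or softer vibrations, not more or fewer of them. Class aside, over 14,077 computed steps in which one molecule becomes another, none larger than 26 non-hydrogen atoms, around a median of 0.0 kcal/mol, four in five of the corrections lie from -0.9 kcal/mol to +1.8 kcal/mol; where no class is known, nothing is added to the electronic reaction energy; keep a margin of 1.8 kcal/mol. Among 105 counted steps of this class the median correction is -0.7 kcal/mol; -0.9 kcal/mol to -0.3 kcal/mol holds four in five; this step's own correction lies at the lower end of that range. The class's rule gives a further step's reaction energy with zero-point energy as its electronic reaction energy less 0.7 kcal/mol, give or take 0.4 kcal/mol (how far that range reaches from its median); a margin here is on the correction alone, not on the reaction energy's own accuracy. Worked on this step, the rule by the count of molecules keeps 30.2 kcal/mol; computed: 29.3 kcal/mol; 0.9 kcal/mol apart, inside the count's margin of 1.8 kcal/mol. The class's rule yields 30.2 kcal/mol less 0.7 kcal/mol, that is 29.5 kcal/mol, and leaves 0.2 kcal/mol to the computed 29.3 kcal/mol: inside the class's margin of 0.4 kcal/mol; here the class's rule comes nearer.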